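Two drawings, each to be checked atom by atom: `N=[C:11]=[CH:10][CH3:5]>>[H]/N=[CH:11]/[CH:10]=[CH2:5]` is the first reaction, and `N=[C:3]=[N:4][CH:7](O)[CH:9]=O>>[H]/N=[C:3](\[N:4]=[CH:7]/O)[CH:9]=O` is the second reaction. Do the barrier of the hydrogen shift in the ketenimine and the barrier of the formyl shift in the carbodiimide lie close to each other, both in electronic energy and in free energy?

Nothing gets taken on trust here that can be counted, and the left side of the first reaction can be counted. The ketenimine is a chain of four heavy atoms: a nitrogen, C11, C10 and C5. The nitrogen carries one hydrogen and is doubly bonded to C11. C11 carries no hydrogen and stands between two double bonds, one to the nitrogen and one to C10. C10 carries one hydrogen and a single bond to C5. C5 is a methyl carbon with three hydrogens, and H5 is one of the three. The tally is five bonds to hydrogen: one on the nitrogen, one on C10, three on C5.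

Now the right side, checked the same way. The same four heavy atoms stand in the same sequence, and nothing has left the molecule. The former H5 sits on C11, C5 keeps two hydrogens and ends the chain as a methylene carbon, and C10 still carries its one hydrogen. One double bond still joins the nitrogen to C11; the other now joins C10 to C5. The pair of double bonds around C11 is gone, and what stands in its place is an imine carbon bearing a hydrogen and a vinyl group. The tally of bonds to hydrogen is again five, but one of the five is a different bond.

Four bonds change on the way from left to right. C11-H5 forms and C5-H5 breaks, and H5 passes from C5 to C11 across C10. C5-C10 rises to a double bond. C10-C11 drops to a single bond. At the transition state the reacting atoms H5, C5, C10 and C11 form a ring of four atoms. The double bond to the nitrogen stands on both sides of the arrow, and the drawing gives it no change.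

The second reaction gets the same audit, with seven heavy atoms to keep track of. The carbodiimide has a chain of five, an unlabelled nitrogen, C3, N4, C7 and C9, and two oxygens attached to it. The end nitrogen carries one hydrogen and is doubly bonded to C3. C3 carries no hydrogen and stands between two double bonds, one to that nitrogen and one to N4. N4 has a single bond to C7. C7 bears a hydrogen, a hydroxy group and C9, and C9 is the carbon of a formyl group, with its own hydrogen and its double bond to oxygen. The tally of bonds to hydrogen is four: one on the end nitrogen, one on C7, one in the hydroxy group, one on C9.

On the right side all seven heavy atoms are present, and again nothing has left, yet the chain has been rewired. C9 and its oxygen now hang on C3. C3 is an imine carbon with a double bond to the nitrogen that carries the hydrogen, and single bonds to N4 and C9. N4 is doubly bonded to C7, and C7 keeps its hydrogen and its hydroxy group. The four bonds to hydrogen sit on the atoms that held them on the left.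

Again four bonds change. C3-C9 forms and C7-C9 breaks, and the formyl group passes from C7 to C3 across N4. C7-N4 rises to a double bond. C3-N4 drops to a single bond. At the transition state the reacting atoms C3, N4, C7 and C9 form a ring of four atoms.

Lay the drawings side by side and list the likeness exactly. Each has one bond that forms, one that breaks, one drawn single on the left and double on the right, and one drawn double on the left and single on the right. Each moves one group across a middle atom that stays in place. In each, the group arrives at the central carbon of a pair of double bonds, and the atom it leaves ends up in a new double bond to that middle atom.

The differences are just as plain. What travels in the one is a single hydrogen; what travels in the other is a carbon with an oxygen and a hydrogen of its own. The middle atom is a carbon in the ketenimine and a nitrogen in the carbodiimide. The ketenimine holds one nitrogen and no oxygen; the carbodiimide holds two nitrogens and two oxygens, and its hydroxy and formyl groups have no counterpart in the other drawing. The list stays open: the two drawings part in plenty of other details.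

Sorted by what the drawings carry, in the first reaction a hydrogen is among the atoms whose bonds form or break, in the second reaction none is; both start from one molecule and end as one; the two are paired because their electronic barriers lie within 5.0 kcal/mol, their heavy atoms within three, they share no molecule and are not of one class. Every atom in both drawings is formally neutral, on both sides of each arrow.

Each barrier is counted from the minimum at the reactant end of the path; all stand at ωB97M-V/def2-TZVP on geometries from B3LYP-D3(BJ)/def2-SVP in the gas phase. Zero-point and thermal terms come from a frequency calculation at B3LYP-D3(BJ)/def2-SVP, at 298.15 K. For the first reaction, in kcal/mol: 75.8 in electronic energy, 72.5 with zero-point energy, 72.1 as an enthalpy, 73.1 as a free energy (harmonic, 1 atm), 73.1 as a free energy (low modes after Grimme, 1 M). From electronic energy to free energy, the second reaction's barrier in kcal/mol reads 74.8 (electronic energy), 73.3 (zero-point energy added), 72.9 (enthalpy), 74.5 (free energy, harmonic, 1 atm), 74.0 (free energy, low modes after Grimme, 1 M).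

Each drawing has one molecule on the left of its arrow and one on the right. From 1 atm to 1 M neither free-energy barrier moves: in each reaction one species becomes one saddle point. The low modes' treatment after Grimme moves the first reaction's barrier by 0.0 and the second's by -0.5 kcal/mol in the last step, apart from the standard state.

The two barriers lie within 1.0 kcal/mol of each other at both ends of the series, in electronic energy and in free energy (low modes after Grimme, 1 M). Zero-point energy changes the first reaction's barrier less the second's by -1.8, the step to enthalpy by 0.0, the step to free energy by -0.6 and the last step by +0.5 kcal/mol: -1.9 kcal/mol in all, from +1.0 kcal/mol in electronic energy to -0.9 kcal/mol in free energy (low modes after Grimme, 1 M); a plus raises the first reaction's barrier against the second's. No other step moves the gap as far as zero-point energy does; that step leads in 74 of every 100 pairs of this kind (a hydrogen at the changing bonds in one reaction alone; both from one molecule to one) drawn as this one is, computed alike, in which one step leads at all. Adding zero-point energy moves the first reaction's barrier by -3.3 and the second reaction's by -1.5 kcal/mol: the first reaction's step is the lower by 1.8 kcal/mol.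

C5-H5 sits on the methyl group, at the end of the ketenimine chain opposite the nitrogen. In the calculation, above 2,500 cm-1 the first reaction has five modes in the reactant and four at the saddle point, the second four and four; in both the first count equals the number of bonds to hydrogen atoms; C5-H5, the one bond to hydrogen that breaks in the first reaction, stands beside one such mode that is missing at its saddle point; the second reaction has no bond to hydrogen that breaks and keeps every such mode. The methyl carbon of the ketenimine holds three of its five bonds to hydrogen. Split between stretches of bonds to hydrogen and everything else, the modes above 2,500 cm-1 move the first reaction's barrier by -4.3 and the second's by +0.4 kcal/mol: the first reaction's part is the lower by 4.7 kcal/mol; all other modes together move the first's by +1.0 and the second's by -1.9 kcal/mol. With the hydrogen shift set beside the formyl shift, in this pair, as in 79 of 100 of its kind, the lower zero-point step is that of the reaction with a hydrogen among the atoms whose bonds form or break; here every pair of the kind is counted, whichever step leads, and only the two zero-point steps are compared. In the first reaction one stretch of a bond to hydrogen, a mode above 2,500 cm-1, is there in the reactant and not at the saddle point: that of the bond that breaks; its zero-point energy comes off the barrier; the modes above 2,500 cm-1 put 4.7 kcal/mol between the two zero-point steps, and all other modes together take back 2.9 kcal/mol of it.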